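At the reactant end of the path stand two molecules, each with its bonds as drawn. One is `Cl[C:9]#[CH:2]`: C9 and C2 are joined by a triple bond, C9 carries the chlorine and C2 carries one hydrogen. The other is `C[BH:4]C`: B4 carries two methyl groups and H4, three bonds in all. The step as drawn is `Cl[C:9]#[CH:2].C[BH:4]C>>C[B:4](C)[C:9](Cl)=[CH2:2]`.

The step drawn here, read from left to right, is a hydroboration of an alkyne by a free monomeric borane, boron and hydrogen adding to one side over four centres.

Reading the two sides against each other gives the bonds in play. Two bonds form: C9-B4, which joins the boron to the carbon bearing the chlorine, and C2-H4, which joins the hydrogen from boron to the other carbon. One bond breaks: B4-H4. C9-C2 is drawn triple on the left and double on the right. On the right, C9 carries the chlorine and B4, and C2 carries two hydrogens, one of them the former H4. The methyl groups on B4 and the chlorine on C9 keep their bonds as drawn. The drawing leaves open where the transition state lies, how high it stands and how far the bonds have changed there.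

Two conventions come in here. Energies are given in electronic energy at B3LYP-D3(BJ)/def2-SVP in the gas phase, unless something else is named, and a barrier is counted from the complex of the two partners. Likewise, the bond orders are of Wiberg's kind, in the IAO basis.

Where along the path does the transition state lie? The transition state comes at 34% of the stretch of the path in which the bonds change. At that point the atoms to look at are B4, C9, C2 and H4. 34% into the stretch of the path in which the bonds change, the electronic energy at B3LYP-D3(BJ)/def2-SVP in the gas phase stands at 7.0 kcal/mol above the complex of the two partners; C9-B4 is 1.87 Å long (bond order 0.45), C2-H4 is 1.99 Å long (0.08), B4-H4 is 1.24 Å long (0.81).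

How high does that point stand? The calculation gives a 7.0 kcal/mol barrier in electronic energy above the complex of the two partners at B3LYP-D3(BJ)/def2-SVP in the gas phase. Beside it stands a 7.4 kcal/mol barrier in electronic energy above the complex of the two partners at ωB97M-V/def2-TZVP//B3LYP-D3(BJ)/def2-SVP in the gas phase.

How far have the three forming and breaking bonds moved at that point? The three forming and breaking bonds have made 22% of their change in bond order at the transition state, on average: by that measure (under 40% early, over 60% late) it is early; where it lies on the way, in per cent of the stretch, is another measure. For the two forming bonds, C9-B4 is further along than C2-H4 at the transition state. Set against the breaking bond, at the transition state, B4-H4 is less advanced than C9-B4.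

The path has a single stage. What do C2-H4 and B4-H4 look like at the close of the stretch in which the bonds change? 98% into the stretch of the path in which the bonds change, the electronic energy at B3LYP-D3(BJ)/def2-SVP in the gas phase stands at 37.2 kcal/mol below the complex of the two partners; C9-B4 is 1.54 Å long (bond order 0.94), C2-H4 is 1.11 Å long (0.90), B4-H4 is 2.13 Å long (0.03). At 98% of that stretch the path is not yet at its end: the energy there lies 21.9 kcal/mol above the minimum at the product end of the path. The calculation puts the whole step at a -59.1 kcal/mol reaction energy in electronic energy between the minima at the two ends of the path at B3LYP-D3(BJ)/def2-SVP in the gas phase.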